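One position varies in this series: the substituent on the methylene carbon next to the alkyne. Six groups are tried there: isopropoxy, (trimethylsilyl)methyl, 4-methoxyphenyl, 1,3-dioxolan-2-yl, (methoxycarbonyl)methyl and methoxycarbonyloxy. Every member pairs its terminal alkyne with the same partner, `C#[N+][CH2-]`, a chain of three heavy atoms with a formal positive charge on nitrogen and a formal negative charge on the methylene carbon. The isopropoxy member serves as the drawn example: `[CH:5]#[N+:9][CH2-:1].CC(C)OC[C:8]#[CH:2]>>CC(C)OC[C:8]1=[CH:2][CH2:1][N:9]=[CH:5]1`. In this labelling, C5 is the terminal carbon of the partner, triply bonded to N9, and C1 is its methylene carbon. C8 is the alkyne carbon that bears the side chain, and C2 is the alkyne carbon that bears hydrogen. Two bonds form, C5-C8 and C1-C2, and as drawn no bond breaks. The product is a five-membered ring with one nitrogen atom, one carbon-nitrogen double bond and one carbon-carbon double bond. The side chain stays on C8.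

The members differ only in that side chain, and the varied group stands on no reacting atom: one methylene carbon separates it from C8. Two alkynes illustrate the range, `C#CCOC(=O)OC` and `C#CCC[Si](C)(C)C`. Two groups, isopropoxy and methoxycarbonyloxy, are joined to that methylene carbon through oxygen. The other four are joined through carbon. Of these, (trimethylsilyl)methyl and (methoxycarbonyl)methyl begin with a second methylene carbon, 4-methoxyphenyl with a benzene ring carbon, and 1,3-dioxolan-2-yl with a ring carbon that bears two oxygens. The methoxycarbonyloxy and (methoxycarbonyl)methyl groups both hold a carbonyl group, and in each a single atom links the carbonyl carbon to the methylene carbon next to the alkyne: oxygen in the one, carbon in the other. How high is the barrier for each group, how far have the two new bonds come at the saddle point, and which other quantity moves along with the barrier?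

For the energies from here on, the level is ωB97M-V/def2-TZVP//B3LYP-D3(BJ)/def2-SVP in the gas phase and the energies are given in electronic energy, unless something else is named; a barrier is counted from the separated molecules. The lowest barrier in electronic energy above the separated molecules at ωB97M-V/def2-TZVP//B3LYP-D3(BJ)/def2-SVP in the gas phase in the series is 5.8 kcal/mol, for the methoxycarbonyloxy member. The other oxygen-linked group can be set beside a carbon-linked one: the barrier in electronic energy above the separated molecules at ωB97M-V/def2-TZVP//B3LYP-D3(BJ)/def2-SVP in the gas phase for the isopropoxy member, 6.9 kcal/mol, is lower than that for the (trimethylsilyl)methyl member, 9.5 kcal/mol. Among the remaining carbon-linked groups, the barrier in electronic energy above the separated molecules at ωB97M-V/def2-TZVP//B3LYP-D3(BJ)/def2-SVP in the gas phase for the 4-methoxyphenyl member, 8.4 kcal/mol, is lower than that for the 1,3-dioxolan-2-yl member, 9.6 kcal/mol. The last group to place comes with a barrier of 9.2 kcal/mol in electronic energy above the separated molecules at ωB97M-V/def2-TZVP//B3LYP-D3(BJ)/def2-SVP in the gas phase for the (methoxycarbonyl)methyl member. The calculation finds a range of 3.8 kcal/mol between the lowest and the highest value of the barrier in electronic energy above the separated molecules at ωB97M-V/def2-TZVP//B3LYP-D3(BJ)/def2-SVP in the gas phase in the series.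

Where on the path does the saddle point lie, and which of the two new bonds has come further there? Here by bond order is meant the Wiberg bond order in the IAO basis, by charge the IAO charge, at B3LYP-D3(BJ)/def2-SVP. The transition state is early in all six members. For the two distances, C5-C8 at the transition state of the methoxycarbonyloxy member, 2.47 Å, is longer than C1-C2, 2.42 Å, and C5-C8 at the transition state of the 1,3-dioxolan-2-yl member, 2.46 Å, and C1-C2, 2.44 Å, are about the same. In the optimised structures, C5-C8 at the transition state of the 4-methoxyphenyl member, 2.43 Å, is shorter than C1-C2, 2.47 Å; at the transition state of the 4-methoxyphenyl member, C1-C2 and C5-C8 are about equally far along. Likewise, C5-C8 at the transition state of the (methoxycarbonyl)methyl member, 2.45 Å, and C1-C2, 2.47 Å, are about the same; at the transition state of the (methoxycarbonyl)methyl member, C1-C2 and C5-C8 are about equally far along. The saddle point of the silicon-bearing alkyne shows 2.46 Å for C5-C8 and 2.43 Å for C1-C2 at the transition state of the (trimethylsilyl)methyl member, and C1-C2 and C5-C8 are about equally far along at the transition state of the (trimethylsilyl)methyl member. The remaining structure has 2.46 Å for C5-C8 and 2.43 Å for C1-C2 at the transition state of the isopropoxy member.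

How much negative charge does the alkyne carbon C2 carry at the saddle point, where it meets C1? The calculation has C2 with a charge of -0.25 e at the transition state of the methoxycarbonyloxy member, C2 with a charge of -0.27 e at the transition state of the isopropoxy member and C2 with a charge of -0.28 e at the transition state of the (trimethylsilyl)methyl member. The other three members show C2 with a charge of -0.27 e at the transition state of the 4-methoxyphenyl member, C2 with a charge of -0.27 e at the transition state of the 1,3-dioxolan-2-yl member and C2 with a charge of -0.27 e at the transition state of the (methoxycarbonyl)methyl member.

Next come the energies of the whole reaction, from the separated molecules to the five-membered ring. Among the oxygen-linked groups there is a reaction energy of -97.6 kcal/mol in electronic energy between the separate, relaxed molecules of the two sides at ωB97M-V/def2-TZVP//B3LYP-D3(BJ)/def2-SVP in the gas phase for the methoxycarbonyloxy member. Beside it stands a reaction energy of -96.5 kcal/mol in electronic energy between the separate, relaxed molecules of the two sides at ωB97M-V/def2-TZVP//B3LYP-D3(BJ)/def2-SVP in the gas phase for the isopropoxy member. The group with the benzene ring comes with a reaction energy of -95.4 kcal/mol in electronic energy between the separate, relaxed molecules of the two sides at ωB97M-V/def2-TZVP//B3LYP-D3(BJ)/def2-SVP in the gas phase for the 4-methoxyphenyl member. The group with the two ring oxygens has a reaction energy of -95.2 kcal/mol in electronic energy between the separate, relaxed molecules of the two sides at ωB97M-V/def2-TZVP//B3LYP-D3(BJ)/def2-SVP in the gas phase for the 1,3-dioxolan-2-yl member. For the two groups that begin with a second methylene carbon, the values are a reaction energy of -94.8 kcal/mol in electronic energy between the separate, relaxed molecules of the two sides at ωB97M-V/def2-TZVP//B3LYP-D3(BJ)/def2-SVP in the gas phase for the (methoxycarbonyl)methyl member and a reaction energy of -94.1 kcal/mol in electronic energy between the separate, relaxed molecules of the two sides at ωB97M-V/def2-TZVP//B3LYP-D3(BJ)/def2-SVP in the gas phase for the (trimethylsilyl)methyl member. Does the reaction energy go along with the barrier here?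

Among the six members, in every pair that differs in both, the lower barrier in electronic energy above the separated molecules at ωB97M-V/def2-TZVP//B3LYP-D3(BJ)/def2-SVP in the gas phase goes with the lower reaction energy between the separate, relaxed molecules of the two sides; in one further pair the barrier differs though the reaction energy does not.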